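Bonds to make and break in `CCC[C:1](=O)[O:8]/[CH:4]=[N:7]/C>>CCC[C:1](=O)[N:7](C)[CH:4]=[O:8]`: N7-C1 forms and O8-C1 breaks. The step drawn here, read from left to right, is a Mumm rearrangement.

The reactant has one carbonyl carbon, C1, carrying a propyl chain and a doubly bonded oxygen, with its third bond to O8. O8 in turn is bonded to C4, a carbon with one hydrogen, and C4 is doubly bonded to N7, which bears a methyl group. C1 passes from O8 to N7, the two atoms attached to C4. C4-N7 drops to a single bond and C4-O8 rises to a double bond. The product is an imide: N7 carries the methyl group, C1 as a butanoyl carbonyl carbon and C4 as a formyl carbon.

A barrier is counted from the reactant at its lowest located minimum; one level serves throughout, B3LYP-D3(BJ)/def2-SVP, and the energies are electronic; every structure stays as optimised in the gas phase; a solvent model changes the energy alone. This step has a barrier of 21.9 kcal/mol in a conductor-like polarizable continuum model of acetonitrile and one of 21.5 kcal/mol in the SMD (solvation model based on density) continuum model of acetonitrile; the shift with the change of model is -0.4 kcal/mol. Among the steps counted for the class, 155 in all, the same change of model shifts the barrier by -0.5 kcal/mol in the median, and by -0.8 kcal/mol to -0.3 kcal/mol in eight of ten; this step, itself counted, lies within that span. As for a further step of this class, take 0.5 kcal/mol off the value in the conductor-like model of acetonitrile, and the result estimates that step's barrier in the SMD model of acetonitrile; the margin on that is 0.3 kcal/mol (so far does the span reach from its median); the margin tells how well the one model's barrier can stand in for the other's, nothing on either model's accuracy; with 0.3 kcal/mol of margin on 0.5 kcal/mol, eight cases of ten share the sign of the shift, while its size runs from -0.8 kcal/mol to -0.3 kcal/mol. Carried out on this step, the rule gives 21.9 kcal/mol less 0.5 kcal/mol, that is 21.4 kcal/mol, while the SMD model of acetonitrile gives 21.5 kcal/mol, a distance of 0.1 kcal/mol, inside the margin; the barrier in the conductor-like model of acetonitrile, left as it is, lies 0.4 kcal/mol from the value computed in the SMD model of acetonitrile.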